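A: Read the two reactants as drawn. The methyl member is `CN[C:6](=[O:2])[N:9](C)[CH3:4]`, the hydrogen member is `CN[C:6](=[O:2])[NH:9][CH3:4]`. In each, C6 bears the oxygen O2, the nitrogen N9 and a methylamino group. N9 bears the methyl carbon C4.

B: And what changes between reactant and product?

A: O2-C4 forms and N9-C4 breaks. C6-O2 drops to a single bond, and C6-N9 rises to a double bond. The whole step for the methyl member is `CN[C:6](=[O:2])[N:9](C)[CH3:4]>>CN/[C:6]([O:2][CH3:4])=[N:9]\C`. At the saddle point the reacting atoms O2, C4, N9 and C6 form a ring of four atoms.

B: Where does the varied group sit?

A: Directly on N9, an atom that gives up a bond. It is a second methyl group in one member and a hydrogen in the other. The shifting methyl group is the same in both.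

B: What would one say from the structures alone?

A: The forecaster reasoned that a doubly methylated N9 would be pushed out of alignment with the carbonyl group by its neighbours. It reasoned that this nitrogen would donate its lone pair less well, so that the reactant should be less stabilised and its bond to C4 should loosen more readily. The forecaster thought a methyl group would also stabilise the imine-type nitrogen of the product better than a hydrogen would. It expected the methyl member to have the lower barrier, by a clear margin.

B: Name the convention for the energies.

A: Here it is: what follows is electronic energy at ωB97X-D3/def2-TZVP in the gas phase wherever nothing else is named, with each barrier counted from the reactant as the data set optimised it. The energies at ωB97X-D3/def2-TZVP are those of the data set of Grambow, Pattanaik and Green; the set checked for each saddle point that the motion of the imaginary mode fits the bonds that change and reports no path followed down from any of them; bond orders, charges and any energy named at B3LYP-D3(BJ)/def2-SVP are ours, on the data set's geometries.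

B: Which member, then?

A: The blind forecast that the methyl member would have the lower barrier holds: the barrier in electronic energy at ωB97X-D3/def2-TZVP in the gas phase (above the reactant as the data set optimised it) for the methyl member, 78.7 kcal/mol, is lower than that for the hydrogen member, 81.1 kcal/mol.

B: And the size of the difference?

A: From one member to the other, the barrier in electronic energy at ωB97X-D3/def2-TZVP in the gas phase (above the reactant as the data set optimised it) of the methyl member lies 2.4 kcal/mol below that of the hydrogen member. On that gap, the blind forecast of 2.5 kcal/mol for the gap by which the methyl member would lie below the other, both barriers taken in electronic energy at ωB97X-D3/def2-TZVP in the gas phase (above the reactant as the data set optimised it), came out 0.1 kcal/mol too large, which counts as a hit.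

B: Do the two steps differ in where the product lies?

A: For the product side, the reaction energy in electronic energy at ωB97X-D3/def2-TZVP in the gas phase (between the two sides as the data set optimised them) for the hydrogen member, 22.5 kcal/mol, and that for the methyl member, 22.1 kcal/mol, are about the same.

B: Now the saddle points themselves. What do bond order and charge mean here?

A: To fix the terms, bond orders are Wiberg bond orders in the IAO basis and charges are IAO charges, at B3LYP-D3(BJ)/def2-SVP on the data set's geometries. As to position, the transition state is central in both members.

B: What do the two share there?

A: Several things: the two members are about the same in the mean share of their change in bond order that the two forming and breaking bonds have made, the charge on C4, the charge on O2 and the synchronicity, all at the transition state.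

B: The group stands on N9. What charge sits on that atom?

A: On the nitrogen, the charge on N9 at the transition state of the hydrogen member, -0.54 e, is more negative than that at the transition state of the methyl member, -0.37 e.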